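Two rival paths leave one starting structure, `CO[C:6](=[CH2:5])[O:9][CH2:2]/[CH:8]=[CH:1]/OC(C)=O`. They make and break the same bonds, and they go by different names: chair on the one path and boat on the other, after the shape of the transition state. The molecule carries a methylene end, C5, on the carbon C6, which also bears a methoxy group and the oxygen O9. From O9 a chain runs through C2 and C8 to C1, and C1 bears the acetate group. C5 and C1 stand at the two ends of the chain C5, C6, O9, C2, C8, C1. A bond between them closes a ring of six reacting atoms at the transition state on either path.

C5-C1 forms and, in the same step, O9-C2 breaks. C6-O9 rises to a double bond and C2-C8 rises to a double bond, while C5-C6 drops to a single bond and C8-C1 drops to a single bond. In the product, C1 carries the acetate group, the vinyl group built from C8 and C2, and the methylene C5, which leads on to the ester carbon C6. The chair path ends at `[CH2:2]=[CH:8][C@H:1]([CH2:5][C:6](=[O:9])OC)OC(C)=O` and the boat path at `[CH2:2]=[CH:8][C@@H:1]([CH2:5][C:6](=[O:9])OC)OC(C)=O`. These two products are mirror images, and the configuration drawn at C1 is arbitrary, since each path gives both.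

Three questions are open. How far has each changing bond travelled at each saddle point? How high is the barrier on each path? And where do the two transition states part, given that the bonds at stake are the same?

The chair path comes to its saddle point with lengths of 2.47 Å for C5-C1 and 1.88 Å for O9-C2 at the chair transition state. Which of these two bonds has travelled further there? Bond orders are Wiberg bond orders in the IAO basis, at B3LYP-D3(BJ)/def2-SVP. On that measure, at the chair transition state, C5-C1 is less advanced than O9-C2. The boat path has its own saddle point, with lengths of 2.55 Å for C5-C1 and 1.91 Å for O9-C2 at the boat transition state. For this structure the same question has its answer too: at the boat transition state, O9-C2 is further along than C5-C1. Seen along the whole reaction, the transition state is early in both paths. Set side by side, the two paths are about the same in the O9-C2 distance, the share of its change in bond order that C5-C1 has made and the share of its change in bond order that O9-C2 has made, all at the transition state.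

This discussion rests on the two computed paths alone. Now the heights of the two barriers. Barriers are counted from the reactant at its lowest located minimum; unless something else is named they are given in electronic energy, in the gas phase, at ωB97M-V/def2-TZVP//B3LYP-D3(BJ)/def2-SVP. Between the two shapes, going from the boat path to the chair path lowers the barrier in electronic energy above the reactant at its lowest located minimum at ωB97M-V/def2-TZVP//B3LYP-D3(BJ)/def2-SVP in the gas phase by 1.8 kcal/mol, from 26.1 kcal/mol to 24.3 kcal/mol. On these numbers, the chair path is favoured over the boat path, of the paths computed. For the complete step, the reaction energy in electronic energy between the separate, relaxed molecules of the two sides at ωB97M-V/def2-TZVP//B3LYP-D3(BJ)/def2-SVP in the gas phase on the boat path, -36.5 kcal/mol, and that on the chair path, -36.5 kcal/mol, are about the same. A second reading of the two barriers stands beside this one: the barrier in electronic energy above the reactant at its lowest located minimum at B3LYP-D3(BJ)/def2-SVP in the gas phase on the boat path, 21.1 kcal/mol, is higher than that on the chair path, 19.5 kcal/mol.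

The remaining question concerns the new bond at the two saddle points. In the calculation, C5-C1 at the boat transition state, 2.55 Å, is longer than that bond at the chair transition state, 2.47 Å. Does the barrier go along with the C5-C1 distance at the transition state?

In this pair the lower barrier in electronic energy above the reactant at its lowest located minimum at ωB97M-V/def2-TZVP//B3LYP-D3(BJ)/def2-SVP in the gas phase goes with the shorter C5-C1 distance at the transition state.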